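How do I read this step from its structures, and what margin do I keep on a further step of the same kind? Start with what is drawn, `CCC[C:4]#[N+:6][S-:2].c1cc([CH:1]=[CH2:7])cs1>>CCC[C:4]1=[N:6][S:2][C@H:1](c2ccsc2)[CH2:7]1`, and look at the groups around the reacting atoms. As drawn, from left to right, this step is a 1,3-dipolar cycloaddition of a nitrile sulfide to an alkene.

The nitrile sulfide `CCC[C:4]#[N+:6][S-:2]` has a propyl chain on C4, which is triply bonded to N6. N6 carries a formal positive charge, and S2, bonded to N6 alone, carries a formal negative one. The alkene `[CH2:7]=[CH:1]c1ccsc1` has its double bond between C1 and C7. C1 bears one hydrogen and a thiophene ring, joined through a ring carbon that has no bond to the ring sulfur, and C7 is a methylene end.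

On the right stands one neutral molecule, `CCC[C:4]1=[N:6][S:2][C@H:1](c2ccsc2)[CH2:7]1`. Its new bonds are C4-C7 and S2-C1, and they close a five-membered ring of C4, N6, S2, C1 and C7. No bond is gone outright: C1-C7 drops to a single bond, and C4-N6, triple on the left, is a double bond on the right. C1 is a stereocentre in the product, drawn as one configuration, with S2, C7, the thiophene ring and one hydrogen on it.

Electronic energies in the gas phase are used throughout; a reaction energy is the difference between the separate, relaxed molecules of the two sides; both levels are run on one set of geometries, from B3LYP-D3(BJ)/def2-SVP. This step's reaction energy is -32.4 kcal/mol at B3LYP/def2-SVP and -41.7 kcal/mol at B3LYP-D3(BJ)/def2-SVP: a shift of -9.3 kcal/mol. For this class (792 counted steps), the median shift is -10.1 kcal/mol and eight of ten fall between -11.9 kcal/mol and -8.1 kcal/mol; among those counted, this step lies inside that span. As to a further step of the class, the reaction energy at B3LYP-D3(BJ)/def2-SVP is estimated as the one at B3LYP/def2-SVP less 10.1 kcal/mol, give or take 2.0 kcal/mol (how far the span above reaches from its median); such a margin covers the move from one level to the other and says nothing of the error left at the second. For this step the rule yields -32.4 kcal/mol less 10.1 kcal/mol, that is -42.5 kcal/mol; the calculation at B3LYP-D3(BJ)/def2-SVP has -41.7 kcal/mol, 0.8 kcal/mol away, inside the margin. On the same geometries the more reliable ωB97M-V/def2-TZVP gives this step a reaction energy of -48.7 kcal/mol.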